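Two bonds have to be made in `CC(=O)[N-:5][N+:6](C)=[CH2:2].C/[CH:4]=[CH:8]\[N+](=O)[O-]>>CC(=O)[N:5]1[N:6](C)[CH2:2][C@@H:8]([N+](=O)[O-])[C@H:4]1C`: C2-C8 and N5-C4. C2-N6 drops to a single bond, and C8-C4 drops to a single bond. The step drawn here, read from left to right, is a 1,3-dipolar cycloaddition of an azomethine imine to an alkene.

In the azomethine imine `[CH2:2]=[N+:6](C)[N-:5]C(C)=O`, three atoms take part: the methylene end C2, the middle atom N6, which carries a methyl group and the formal positive charge, and N5, which carries the acetyl group and the formal negative charge. The alkene `C/[CH:4]=[CH:8]\[N+](=O)[O-]` offers C4, which bears a methyl group, and C8, which bears the nitro group, and these two groups are drawn cis across the double bond. The new links join C2 to the nitro-bearing C8 and N5 to the methyl-bearing C4. N5 and N6 stay joined to each other, and the acetyl group, the nitro group and both methyl groups stay on their atoms. The drawn product `CC(=O)[N:5]1[C@H:4](C)[C@H:8]([N+](=O)[O-])[CH2:2][N:6]1C` has a five-membered ring and no formal charge on either ring nitrogen. The ring atoms of that product, read round from N5, are N6, C2, C8 and C4. The drawing also specifies the configuration at C4 and at C8.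

The drawing settles which atoms are joined; how the energy runs between the two ends is for the calculation. Unless something else is named, an energy here is an electronic energy at B3LYP-D3(BJ)/def2-SVP in the gas phase and a barrier is counted from the complex of the two partners. By bond order is meant the Wiberg bond order in the IAO basis. On the calculated path the transition state has the endo shape.

Where on the path does this transition state lie? The transition state is reached at 46% of the stretch of the path in which the bonds change. And how far have the two forming bonds come by the measure of bond order? The two forming bonds have made 32% of their change in bond order at the transition state, on average: by that measure (under 40% early, over 60% late) it is early; where it lies on the way, in per cent of the stretch, is another measure. What separates C2 from C8 and N5 from C4 at that point, and where does the energy stand there? 46% of the way along the stretch of the path in which the bonds change, the electronic energy at B3LYP-D3(BJ)/def2-SVP in the gas phase lies 6.4 kcal/mol above the complex of the two partners; C2-C8 measures 2.34 Å (bond order 0.26), N5-C4 measures 2.11 Å (0.37). How high is the barrier at each of the two levels? The climb comes out as a 6.4 kcal/mol barrier in electronic energy above the complex of the two partners at B3LYP-D3(BJ)/def2-SVP in the gas phase, beside a 9.7 kcal/mol barrier in electronic energy above the complex of the two partners at ωB97M-V/def2-TZVP//B3LYP-D3(BJ)/def2-SVP in the gas phase. The path runs in one stage.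

How do C2-C8 and N5-C4 stand near the close of the stretch in which the bonds change? 97% of the way along the stretch of the path in which the bonds change, the electronic energy at B3LYP-D3(BJ)/def2-SVP in the gas phase lies 26.9 kcal/mol below the complex of the two partners; C2-C8 measures 1.62 Å (bond order 0.91), N5-C4 measures 1.57 Å (0.90). The point at 97% of that stretch is not the path's end: its energy stands 9.9 kcal/mol above the minimum at the product end of the path. The step comes to a -36.8 kcal/mol reaction energy in electronic energy between the minima at the two ends of the path at B3LYP-D3(BJ)/def2-SVP in the gas phase.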